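The question: how high is the barrier when the five-membered ring `O=[S:3]1(=O)[CH2:8][CH:7]=[CH:1][C@H:2]1Oc1ccccc1` gives `O=S=O` and `C=C/C=C/Oc1ccccc1`, and where along the path does the transition state stand?

The forecaster thought of a cheletropic extrusion on seeing this ring. It reasoned that sulfur dioxide should leave in one concerted motion, with both carbon-sulfur bonds lengthening together. The drawing supplies the atoms for this. The ring runs S3, C2, C1, C7, C8 and back to S3. C2 carries the phenoxy group, C8 is a methylene end, and C1 and C7 share the ring double bond. C8-S3 and C2-S3 are the two bonds that break. In the drawn product C8-C7 and C1-C2 are double bonds, and C7-C1 is a single bond.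

The forecaster reasoned that two carbon-sulfur single bonds would have to be largely severed before the new conjugated system repaid the cost. It also expected the oxygen lone pair beside C2 to ease the climb somewhat. To the forecaster the phenoxy group was the one unsymmetrical feature of the molecule. The forecaster argued that the oxygen should help C2 as C2-S3 stretched, while the methylene at C8 would have no such help. C2-S3 should therefore be the longer of the two bonds at the saddle point, with both expected to be strongly stretched. With the bonds partly broken, the diene unfinished and the sulfur dioxide still bound, the forecaster judged that the transition state would stand midway along the path.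

The energies come next. Unless something else is named, an energy here is a free energy (low modes after Grimme, 1 M) at ωB97M-V/def2-TZVP on geometries from B3LYP-D3(BJ)/def2-SVP in the gas phase, and a barrier is counted from the minimum at the reactant end of the path. With the saddle point and the minima on both sides kept as optimised at B3LYP-D3(BJ)/def2-SVP, the barrier in free energy (low modes after Grimme, 1 M) above the minimum at the reactant end of the path in the gas phase comes to 8.1 kcal/mol at B3LYP-D3(BJ)/def2-SVP, 9.3 kcal/mol at B3LYP/6-31G(d), 17.6 kcal/mol at ωB97X-D/6-311+G(d,p), 16.2 kcal/mol at ωB97X-D/def2-SVP and 22.3 kcal/mol at ωB97M-V/def2-TZVP. The blind forecast of 29.0 kcal/mol for the barrier in free energy (low modes after Grimme, 1 M) above the minimum at the reactant end of the path at ωB97M-V/def2-TZVP//B3LYP-D3(BJ)/def2-SVP in the gas phase came out 6.7 kcal/mol too high. For the step as a whole, the calculation has a reaction energy of 3.9 kcal/mol in free energy (low modes after Grimme, 1 M) between the minima at the two ends of the path at ωB97M-V/def2-TZVP//B3LYP-D3(BJ)/def2-SVP in the gas phase.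

The geometry of the saddle point is the next matter, and the optimised structure has a single imaginary frequency of 203i cm-1. Of the stretching of the two breaking bonds in the imaginary mode, C8-S3 makes up 58%. On the methylene side of the ring, the path runs from C8-S3 at 1.84 Å at the reactant end of the path to C8-S3 at 2.07 Å at the transition state. The forecast of 2.30 Å for C8-S3 came out 0.23 Å too long. On the phenoxy side, it runs from C2-S3 at 1.89 Å at the reactant end of the path to C2-S3 at 2.49 Å at the transition state. The forecast of 2.60 Å for C2-S3 came out 0.11 Å too long, which counts as a hit.

The electronic structure at the same point comes last. By bond order is meant the Wiberg bond order in the IAO basis, by charge the IAO charge, at B3LYP-D3(BJ)/def2-SVP. For the two breaking bonds, the saddle point has a C8-S3 bond order of 0.51 at the transition state and a C2-S3 bond order of 0.26. Along the carbon chain, it has a C8-C7 bond order of 1.25, a C1-C2 bond order of 1.29 and a C7-C1 bond order of 1.57. The sulfur atom goes from a charge of 1.86 e on S3 at the reactant end of the path to a charge of 1.50 e on S3 at the transition state. C8-S3 has made 34% of its change in bond order, and C2-S3 has made 63% of its change in bond order. On average the two breaking bonds stand at 48% of their change in bond order. Concerning the position of the saddle point along the path, the blind forecast that the transition state would be central holds: this is a central transition state.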